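Which groups sit on the reacting atoms of `N/[C:9]([OH:6])=[C:5](\N)[CH:7]=O>>N[C:9]#[C:5]N.O=[CH:7][OH:6]`? C9 carries a hydroxyl group and an amino group, C5 carries an amino group and a formyl group, and a double bond joins C9 to C5. The hydroxyl oxygen is O6 and the formyl carbon is C7. A carbon-oxygen bond forms, a carbon-carbon bond breaks, a carbon-oxygen bond breaks and a carbon-carbon double bond becomes a triple bond: this step and the other members of its class, steps that start from one molecule, taken from a public data set and computed anew, share this pattern of bonds. The sorting looks at the changing bonds and at which of them share an atom, at nothing beyond in the molecule; the members hold up to 10 non-hydrogen atoms.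

What kind of molecule is the reactant? `N/[C:9]([OH:6])=[C:5](\N)[CH:7]=O` is an enol and an aldehyde at once: C9 is the enol carbon that holds O6, and C7, the aldehyde carbon, hangs on the neighbouring C5 with its hydrogen and its carbonyl oxygen.

Which bonds change, and between which atoms? C7-O6 forms, joining the hydroxyl oxygen to the aldehyde carbon. C9-O6 breaks, and C5-C7 breaks. C9-C5 rises to a triple bond.

Which atoms make up the ring at the saddle point? C7, O6, C9 and C5 make up a ring of four atoms there.

What is new on the right-hand side? One molecule has become two. In `NC#CN` the new triple bond joins two carbons that each bear an amino group. In `O=[CH:7][OH:6]`, formic acid, C7 now bears O6 as its hydroxyl group.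

One level throughout, B3LYP-D3(BJ)/def2-SVP, geometries and harmonic frequencies included; 298.15 K, an ideal gas at 1 atm; in this class one molecule passes through the saddle point; each barrier is taken from the minimum at the reactant end of the path. Three terms lead from the electronic barrier to the free energy of activation: zero-point energy, thermal enthalpy, and minus the temperature times the entropy, each as a change. The electronic barrier of this step, 72.5 kcal/mol, becomes 71.3 kcal/mol in free energy: the correction amounts to -1.2 kcal/mol. Four in five of 78 counted steps of the class show a correction from -4.5 kcal/mol to -2.0 kcal/mol, median -3.0 kcal/mol; this step's correction lies over that range. The rule to carry over: electronic barrier less 3.0 kcal/mol gives the barrier in free energy, within 1.5 kcal/mol for at least four in five counted steps. Tried on this step: 72.5 kcal/mol with 3.0 kcal/mol taken off comes to 69.5 kcal/mol; the calculation gives 71.3 kcal/mol: 1.8 kcal/mol off, outside the margin.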